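`C[N+:3]([C-:8](c1ccccc1F)[CH:1]=[CH2:2])=[CH2:9]>>C[N:3]1[C:8](c2ccccc2F)=[CH:1][CH2:2][CH2:9]1`

`C[N+:3]([C-:8](OC(F)(F)F)[CH:1]=[CH2:2])=[CH2:9]>>C[N:3]1[C:8](OC(F)(F)F)=[CH:1][CH2:2][CH2:9]1`

As drawn, from left to right, either reaction is a 1,5-electrocyclisation of a C-vinyl azomethine ylide.

One group separates the two structures: on C8, the 2-fluorophenyl member carries a 2-fluorophenyl ring, and the trifluoromethoxy member carries a trifluoromethoxy group attached through its oxygen atom. The rest of the two reactants is identical. In each, N3 bears a formal positive charge, a methyl group and a double bond to the methylene carbon C9. C8, bonded to N3, bears the formal negative charge and also holds a vinyl group made up of C1 and the terminal methylene carbon C2. The atoms C9, N3, C8, C1 and C2 thus form an open chain. In both reactions the new bond C9-C2 forms between the two ends of this chain, and no sigma bond breaks. N3-C9 drops to a single bond, C1-C2 drops to a single bond, and C8-C1 rises to a double bond. The varied group sits on C8, the central atom of the chain, which forms no new bond to a further atom and is two bonds from each end. Each product is a neutral five-membered ring of N3, C8, C1, C2 and C9, a cyclic enamine with the methyl group on N3 and the varied group on the alkene carbon C8.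

The geometries come from the gas phase for both media; the kind of energy and the level stay the same throughout: electronic energy, at B3LYP-D3(BJ)/def2-SVP; two barriers that lie 1.0 kcal/mol or less apart count as too close to call; the zero of both barriers is the reactant at its lowest located minimum. In the gas phase the calculation gives 12.0 kcal/mol for the 2-fluorophenyl member and 10.4 kcal/mol for the trifluoromethoxy member: the two lie 1.6 kcal/mol apart, and the trifluoromethoxy member has the lower barrier. The barriers in a conductor-like polarizable continuum model of toluene are 11.9 kcal/mol for the 2-fluorophenyl member and 11.5 kcal/mol for the trifluoromethoxy member: 0.4 kcal/mol apart, and so too close to call. The change from the gas phase to the conductor-like model of toluene moves the 2-fluorophenyl member's barrier by -0.1 kcal/mol and the trifluoromethoxy member's by +1.1 kcal/mol; with its sign, as the trifluoromethoxy member's barrier less the 2-fluorophenyl member's, the gap reads -1.6 kcal/mol and then -0.4 kcal/mol: a move of 1.2 kcal/mol. Taking the counted pairs of the class together, 141 pairs of 99 reactions, 0.2 kcal/mol is the median size of a barrier's move and 0.2 kcal/mol that of a gap's; eight of ten gaps move by 0.5 kcal/mol or less; where the gap is called in the gas phase, in 72 pairs, the order holds in the conductor-like model of toluene in 62, turns in none and is too close to call in 10; this pair is among those counted. For a further pair of this class, the gap in the conductor-like model of toluene is estimated as the gap in the gas phase, plus or minus 0.5 kcal/mol in eight cases of ten; a single barrier moves no further here than a gap: 0.2 kcal/mol in the median against 0.2 kcal/mol; what is counted is what the change of medium does to a pair's gap, not the error of the continuum model. Worked on this pair: a move of 1.2 kcal/mol, beyond the allowance of 0.5 kcal/mol; the pair's order, called in the gas phase, comes too close to call in the conductor-like model of toluene.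

How often such an estimate holds was counted on some computed cases of the class; for further cases it may hold less often.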